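In the reaction `[OH+]=C([CH:6]=[CH2:5])/[C:7](F)=[CH:1]/C(F)(F)F>>OC1=[C:7](F)[C@H:1](C(F)(F)F)[CH2:5][CH+:6]1`, the two atoms that must bond are C1 and C5. C1 carries a trifluoromethyl group and one hydrogen. Its neighbour C7, joined to it by a double bond, carries a fluorine. C5 is a methylene end, doubly bonded to C6, and C6 carries one hydrogen. C6 and C7 are both attached to one central carbon, which is doubly bonded to an oxygen bearing a hydrogen and the formal positive charge.

C1-C5 is the new bond. C5-C6 drops to a single bond, and C7-C1 drops to a single bond. The drawn product holds a five-membered carbon ring, with a hydroxyl group on the former central carbon, a double bond from that carbon to the fluorine-bearing carbon, and the formal positive charge on C6.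

As drawn, from left to right, this step is a Nazarov cyclisation.

Three questions stay open from the drawing. How high does the saddle point of this ring closure stand above the reactant? How far does that figure move from one kind of energy to the next? And where does the step end, relative to its start?

One saddle point can be quoted as several numbers, each correct for what it counts. The convention comes first: unless something else is named, an energy here is an electronic energy at ωB97M-V/def2-TZVP on geometries from B3LYP-D3(BJ)/def2-SVP in the gas phase, and a barrier is counted from the reactant at its lowest located minimum. On that footing the calculation finds an 18.9 kcal/mol barrier in electronic energy above the reactant at its lowest located minimum at ωB97M-V/def2-TZVP//B3LYP-D3(BJ)/def2-SVP in the gas phase.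

The first correction brings an 18.3 kcal/mol barrier in electronic energy with zero-point energy above the reactant at its lowest located minimum at ωB97M-V/def2-TZVP//B3LYP-D3(BJ)/def2-SVP in the gas phase. The next kind of energy brings a 17.7 kcal/mol barrier in enthalpy above the reactant at its lowest located minimum at ωB97M-V/def2-TZVP//B3LYP-D3(BJ)/def2-SVP in the gas phase. Going from electronic energy to enthalpy at B3LYP-D3(BJ)/def2-SVP in the gas phase lowers the barrier, counted from the reactant at its lowest located minimum, by 1.2 kcal/mol.

Free energy is the next quantity to quote, and here the saddle point comes out with a 19.6 kcal/mol barrier in free energy (harmonic, 1 atm) above the reactant at its lowest located minimum at ωB97M-V/def2-TZVP//B3LYP-D3(BJ)/def2-SVP in the gas phase. Going from electronic energy to free energy (harmonic, 1 atm) at B3LYP-D3(BJ)/def2-SVP in the gas phase moves the barrier, counted from the reactant at its lowest located minimum, by 0.7 kcal/mol, which counts as about the same. The treatment of the low modes is a further choice, and it brings a 19.2 kcal/mol barrier in free energy (low modes after Grimme, 1 atm) above the reactant at its lowest located minimum at ωB97M-V/def2-TZVP//B3LYP-D3(BJ)/def2-SVP in the gas phase.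

One choice remains. The standard state of a free energy for dissolved species is the fixed reference concentration at which every species is taken to be present, in place of a fixed reference pressure. On that reference the harmonic treatment gives a 19.6 kcal/mol barrier in free energy (harmonic, 1 M) above the reactant at its lowest located minimum at ωB97M-V/def2-TZVP//B3LYP-D3(BJ)/def2-SVP in the gas phase. The low-mode treatment on that reference gives a 19.2 kcal/mol barrier in free energy (low modes after Grimme, 1 M) above the reactant at its lowest located minimum at ωB97M-V/def2-TZVP//B3LYP-D3(BJ)/def2-SVP in the gas phase.

The step leads to the cyclic cation. The step has a reaction energy in electronic energy between the minima at the two ends of the path at B3LYP-D3(BJ)/def2-SVP in the gas phase that comes to -14.1 kcal/mol. The closure has a reaction energy in electronic energy between the minima at the two ends of the path at ωB97M-V/def2-TZVP//B3LYP-D3(BJ)/def2-SVP in the gas phase that comes to -16.5 kcal/mol.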